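Which bonds have to be made and broken, and between which labelled atoms, in the step `[CH:2]#[N+:6][NH-:9].CO/[CH:3]=[CH:7]/C>>CO[C@H:3]1[NH:9][N:6]=[CH:2][C@@H:7]1C`? As drawn, from left to right, this step is a 1,3-dipolar cycloaddition of a nitrile imine to an alkene. The bonds C2-C7 and N9-C3 form. The triple bond C2-N6 drops to a double bond, and the double bond C7-C3 drops to a single bond. The nitrile imine `[CH:2]#[N+:6][NH-:9]` is a chain of three heavy atoms: C2 carries one hydrogen, N6 a formal positive charge, and N9 one hydrogen and a formal negative charge. The alkene `C/[CH:7]=[CH:3]/OC` has the methoxy group on C3 and the methyl group on C7, on opposite sides of the double bond, and each of these carbons carries one hydrogen. The product `CO[C@H:3]1[NH:9][N:6]=[CH:2][C@@H:7]1C` is an uncharged five-membered ring of C3, N9, N6, C2 and C7, with stereocentres at C3 and C7. The level is B3LYP-D3(BJ)/def2-SVP throughout, and the kind of energy is electronic; the zero of every barrier is the separated molecules; the structures are the gas-phase ones throughout, and a solvent model is laid on them in single-point calculations. The barrier of this step is 6.6 kcal/mol in the gas phase, 8.0 kcal/mol in a conductor-like polarizable continuum model of toluene, and the shift is +1.4 kcal/mol. In the class as counted, 217 steps, a median shift of +1.2 kcal/mol is found, and a span of +0.8 kcal/mol to +1.7 kcal/mol for eight of ten; this step is one of the counted; it lies within that span. For a further step that belongs to this class, to get the barrier in the conductor-like model of toluene, add 1.2 kcal/mol to the one in the gas phase, the margin being 0.5 kcal/mol, the farthest that the span runs from its median; the margin speaks of the shift alone and leaves open whether the continuum model is right. Carried out on this step, the rule gives 6.6 kcal/mol plus 1.2 kcal/mol, that is 7.8 kcal/mol, beside 8.0 kcal/mol computed in the conductor-like model of toluene, so that 0.2 kcal/mol lies between the two, inside the margin; with nothing added the gap would be 1.4 kcal/mol.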